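Read the drawing for the groups on and next to the reacting atoms: `C[C:1]([CH:6]=[CH2:8])=[CH2:4].N#C[C:9]#[CH:7]>>C[C:1]1=[CH:6][CH2:8][CH:7]=[C:9](C#N)[CH2:4]1`.

As drawn, from left to right, this step is a Diels-Alder reaction with an alkyne as the dienophile.

What are the two molecules on the left? The diene, `[CH2:8]=[CH:6][C:1](=[CH2:4])C`, is a chain of four carbons in the order C4, C1, C6, C8, with double bonds at C1-C4 and C8-C6. The alkyne, `[CH:7]#[C:9]C#N`, has its triple bond at C7-C9.

Which groups sit at the reacting atoms? C4 and C8 are the two methylene ends of the diene, and C1, next to C4, carries a methyl group. C9 carries the cyano group, and C7 carries a hydrogen.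

What stands on the right? The product, `C[C:1]1=[CH:6][CH2:8][CH:7]=[C:9](C#N)[CH2:4]1`, is a six-membered ring of C1, C6, C8, C7, C9 and C4.

Which bonds are new? Two bonds form: C8-C7 and C4-C9.

What becomes of the old ones? C1-C4 drops to a single bond. C8-C6 drops to a single bond. C6-C1 rises to a double bond. C7-C9 drops to a double bond.

All energies are electronic energies in the gas phase; a reaction energy is the difference between the separate, relaxed molecules of the two sides; the two levels differ in how the energy is computed, not in the structures: the geometries are those of B3LYP-D3(BJ)/def2-SVP.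

This step's reaction energy reads -69.2 kcal/mol at B3LYP-D3(BJ)/def2-SVP and -62.7 kcal/mol at B3LYP-D3(BJ)/def2-TZVP, a shift of +6.5 kcal/mol.

In this class, with 393 steps counted, the median shift is +7.1 kcal/mol and eight of ten fall between +5.3 kcal/mol and +9.3 kcal/mol; this step is not among those counted; it lies inside that span.

For a further step of this class, the reaction energy at B3LYP-D3(BJ)/def2-TZVP is estimated as the one at B3LYP-D3(BJ)/def2-SVP plus 7.1 kcal/mol, with a margin of 2.2 kcal/mol (how far that span reaches from its median); such a margin covers the move from one level to the other and says nothing of the error left at the second.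

For this step the rule yields -69.2 kcal/mol plus 7.1 kcal/mol, that is -62.1 kcal/mol; the calculation at B3LYP-D3(BJ)/def2-TZVP has -62.7 kcal/mol; the difference, 0.6 kcal/mol, is inside the margin; the rule aside, 6.5 kcal/mol separates the value at B3LYP-D3(BJ)/def2-SVP from the value at B3LYP-D3(BJ)/def2-TZVP.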